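Student: Where does the transition state of this step lie between reactant and product?

Tutor: Let us reach that answer from the drawing, which is `COC(OC)[C:3]1([N+:4](=[O:2])[O-:9])CCC[CH2:8]1>>COC(OC)[C:3]1=[CH:8]CCC1.[N:4](=[O:2])[OH:9]`. As drawn, from left to right, this step is a five-centre loss of nitrous acid from a nitroalkane.

Read the left side carefully. C3 and C8 are neighbouring atoms of a five-membered carbon ring. C3 carries the nitro group through C3-N4 and also bears a dimethoxymethyl group, while C8 carries H8. On the right side, the former H8 sits on O9 in nitrous acid, and C8-C3 rises to a double bond. So H8-C8 breaks, C3-N4 breaks and H8-O9 forms. Three bonds therefore have to change within this one step, and your question depends on how far each has travelled at the saddle point.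

Begin with the distances. How long are the two breaking bonds in the reactant, and how long are all three bonds at the saddle point? The path opens with H8-C8 measuring 1.10 Å at the reactant end of the path and C3-N4 measuring 1.55 Å. Compare those values with 1.29 Å for H8-O9 and 1.32 Å for H8-C8 and 2.35 Å for C3-N4 at the transition state.

Distances alone do not give progress, so we need a measure of bonding. Charges are IAO charges and bond orders are Wiberg bond orders in the IAO basis, at B3LYP-D3(BJ)/def2-SVP. How far has each bond come? For the two bonds at the travelling hydrogen, H8-O9 has covered 53% of the way to its product bond order at the transition state, and H8-C8 has covered 53% of the way to its product bond order. For the bond to nitrogen, C3-N4 has covered 78% of the way to its product bond order. Now set the two breaking bonds side by side. At the transition state, H8-C8 is less advanced than C3-N4, because the bond order of H8-C8 at the transition state, 0.44, is larger than that of C3-N4, 0.18.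

What motion carries the molecule across the saddle point? The structure has a single imaginary frequency of 1190i cm-1, and of the stretching of the three forming and breaking bonds in the imaginary mode, C3-N4 makes up 0%.

What happens to the charges on the hydrogen and on the nitrogen? The path opens with H8 with a charge of 0.15 e at the reactant end of the path and N4 with a charge of 0.55 e. Next come H8 with a charge of 0.28 e at the transition state and N4 with a charge of 0.27 e.

Now we can place the saddle point as a whole. On average the three forming and breaking bonds stand at 61% of their change in bond order. That brings us to your question: the transition state is late, and the path runs in one stage.

Two questions remain: how high is the barrier, and where does the step end? Here the level is B3LYP-D3(BJ)/def2-TZVP//B3LYP-D3(BJ)/def2-SVP in the gas phase, energies are told in electronic energy and a barrier is measured from the reactant at its lowest located minimum, save where something else is named. The calculation gives a barrier of 40.3 kcal/mol at B3LYP-D3(BJ)/def2-TZVP//B3LYP-D3(BJ)/def2-SVP in the gas phase, in electronic energy, above the reactant at its lowest located minimum. The step ends with an 18.2 kcal/mol reaction energy at B3LYP-D3(BJ)/def2-TZVP//B3LYP-D3(BJ)/def2-SVP in the gas phase, in electronic energy, between the separate, relaxed molecules of the two sides.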